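Which bonds have to be made and broken in `c1ccc(/[CH:1]=[CH:3]\[CH2:5][N:4]=[N+:9]=[N-:2])cc1>>c1ccc([C@H:1]([N:2]=[N+:9]=[N-:4])[CH:3]=[CH2:5])cc1`? The bond N2-C1 forms and the bond N4-C5 breaks.

As drawn, from left to right, this step is a [3,3]-sigmatropic shift of an allylic azide (Winstein rearrangement).

What does the reactant carry at its carbons? The reactant `[N-:2]=[N+:9]=[N:4][CH2:5]/[CH:3]=[CH:1]\c1ccccc1` has a chain of three carbons, C1, C3 and C5. C1 bears a phenyl group and one hydrogen, C3 bears one hydrogen, and C5 bears two hydrogens and the azide group through N4. C1 and C3 share a double bond, drawn cis.

How is the azide drawn? It is a chain of three nitrogens: N4, N9 and N2. N4 is the end bonded to carbon, N9 is the centre with the formal positive charge, and N2 is the free end with the formal negative charge. Both links in this chain are drawn as double bonds.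

Which ends are joined? C1 and C5 are the two ends of the carbon chain, and N2 and N4 are the two ends of the nitrogen chain. The reactant joins C5 to N4, and the product joins C1 to N2.

What happens between the carbons? C3-C1 drops to a single bond, and C5-C3 rises to a double bond.

What is new in the product `[CH2:5]=[CH:3][C@@H:1]([N:2]=[N+:9]=[N-:4])c1ccccc1`? C1 now bears the azide group through N2 and is drawn as a stereocentre. C5 is now a terminal methylene. N4 is now the free end of the azide, with the formal negative charge.

Barriers from the reactant at its lowest located minimum, in electronic energy, in the gas phase, on geometries optimised at B3LYP-D3(BJ)/def2-SVP. Between B3LYP/def2-SVP and B3LYP-D3(BJ)/def2-SVP this step's barrier moves by -2.5 kcal/mol: from 28.2 kcal/mol to 25.7 kcal/mol. Of its class 54 steps are computed alike: for them that move has a median of -2.7 kcal/mol, and eight of ten lie between -3.1 kcal/mol and -2.2 kcal/mol: this step lies inside that span. For a next step of this class computed alike: add the class's median to the barrier at B3LYP/def2-SVP and allow for 0.5 kcal/mol: in eight of ten or more of these steps the sum lay that near the barrier at B3LYP-D3(BJ)/def2-SVP. For this step too the sum came within the allowance: 25.5 kcal/mol, 0.2 kcal/mol from its barrier at B3LYP-D3(BJ)/def2-SVP; taken as it is, the barrier at B3LYP/def2-SVP misses that at B3LYP-D3(BJ)/def2-SVP by 2.5 kcal/mol; this step is one of the 54 steps counted.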